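`CCOC(=O)[C@H:3]([CH2:9][CH:1]=[CH2:6])[CH:4]=[CH2:7]`

The ring where the bonds change holds six atoms at the saddle point, all of them carbon: C3, C4, C7, C6, C1, C9. The reaction as drawn is `CCOC(=O)[C@H:3]([CH2:9][CH:1]=[CH2:6])[CH:4]=[CH2:7]>>CCOC(=O)/[CH:3]=[CH:4]/[CH2:7][CH2:6][CH:1]=[CH2:9]`. Read the left side. C3 is the stereocentre: it carries one hydrogen, the ester group, a vinyl arm through C4 and an allyl arm through C9. The vinyl arm is C4 double-bonded to the methylene end C7. The allyl arm runs from the methylene carbon C9 to C1, which is double-bonded to the methylene end C6. Walk from C7 through C4, C3, C9 and C1 to C6 and you have an open chain of six carbons, with a double bond at each end and the single bond C9-C3 in the middle. That layout makes this step a Cope rearrangement.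

Now the right side. C6 and C7 share a bond there, so C6-C7 forms. C3 and C9 share no bond there, so C9-C3 breaks. One bond forms, one breaks, and the two double bonds shift along the chain: C1-C9 rises to a double bond and C3-C4 rises to a double bond, and C6-C1 drops to a single bond and C4-C7 drops to a single bond. The optimised saddle point is a chair, with the ester carbonyl s-cis to the developing C3-C4 double bond.

The product is again an open chain, now read from C3. C3 and C4 share the double bond next to the ester carbonyl, drawn trans, C7 and C6 are two adjacent methylene carbons, and C1 and C9 share a double bond with C9 as the methylene end. C3 keeps its hydrogen and the ester group but stops being a stereocentre. No hydrogen changes place, no bond in the ester group changes, and reactant and product are isomers.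

How high is the barrier of this step?

Each number in a solvent rests on single points at the gas-phase geometries, in electronic energy at B3LYP-D3(BJ)/def2-SVP, and is set against the gas phase; the barrier is counted from the minimum at the reactant end of the path; up to 0.5 kcal/mol counts as about the same. The calculation finds a barrier of 26.9 kcal/mol in the gas phase for this step. In acetonitrile the conductor-like model raises the barrier by 0.1 kcal/mol and SMD leaves it unchanged to the tenth of a kcal/mol: both count as about the same as in the gas phase. In toluene the conductor-like model raises the barrier by 0.1 kcal/mol and SMD lowers it by 0.3 kcal/mol: both count as about the same as in the gas phase. Acetonitrile and toluene leave the barrier about where the other does, 0.0 kcal/mol apart, both in the conductor-like model. By charge is meant the IAO charge. The labelled atoms are the carbons C3, C4, C7, C6, C1 and C9 as drawn, and at them C6-C7 forms, C9-C3 breaks, C1-C9 rises to a double bond, C3-C4 rises to a double bond, C6-C1 drops to a single bond and C4-C7 drops to a single bond. Signs aside, the labelled atoms bear about as much charge at the transition state as at the reactant end of the path. Take 100 steps computed alike whose labelled atoms bear about as much charge, signs aside, at the transition state: acetonitrile in the conductor-like model lowers the barrier in 51 of them, leaves it about the same in 33 and raises it in 16; this step is among the 33 with about the same barrier; in SMD acetonitrile leaves this step's barrier about the same. This step's gas-phase barrier is better taken from ωB97M-V/def2-TZVP, which on the same geometries gives 34.1 kcal/mol.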